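Start with what the drawing tells you about the groups on and next to the reacting atoms: `C[CH:4]([CH:1]=[O:5])[CH:6](NN)[OH:9]>>C/[CH:4]=[CH:1]\[OH:5].NN[CH:6]=[O:9]`. A hydrogen-oxygen bond forms, a carbon-carbon bond breaks, a hydrogen-oxygen bond breaks, a carbon-carbon single bond becomes a double bond, a carbon-oxygen single bond becomes a double bond and a carbon-oxygen double bond becomes a single bond: this pattern the step shares with the other members of its class, steps that start from one molecule, all from two public data sets, all recomputed at one level. Of a structure only the changing bonds, and which of them have an atom in common, decide on membership; 10 non-hydrogen atoms is the largest member's size.

What have you got on the left? One open-chain molecule, an aldehyde. C1 is the aldehyde carbon, bearing one hydrogen and double-bonded to O5. Its neighbour C4 bears one hydrogen and a methyl group. And what sits on C6, the other neighbour of C4? One hydrogen, a hydrazino group joined through its nitrogen, and the hydroxyl oxygen O9, which carries H9. You therefore have a carbonyl oxygen and a hydroxyl group in one molecule, with three carbons in the chain between the two oxygens.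

Which bonds change? H9-O9 breaks and O5-H9 forms. C4-C6 breaks, which leaves two molecules. C6-O9 rises to a double bond, C1-C4 rises to a double bond, and C1-O5 drops to a single bond. At the saddle point the reacting atoms form a ring of six atoms.

What do you hold on the right? One product is an enol: C4 now bears the methyl group and one hydrogen at a carbon-carbon double bond, and C1 bears the new hydroxyl group. The other is formyl hydrazine, where C6 is a carbonyl carbon bearing O9, one hydrogen and the hydrazino group.

In this class one molecule passes through the saddle point; its barriers here are measured from the minimum at the reactant end of the path, at B3LYP-D3(BJ)/def2-SVP, on that level's own geometries and harmonic frequencies, the gas ideal at 1 atm, 298.15 K. Three terms lead from the electronic barrier to the free energy of activation: zero-point energy, thermal enthalpy, and minus the temperature times the entropy, each as a change. In free energy the barrier of this step reads 14.5 kcal/mol, in electronic energy 17.9 kcal/mol: they differ by the correction, -3.4 kcal/mol. Counted over 31 of the class's steps, the correction has a median of -3.6 kcal/mol; the middle four fifths reach from -4.3 kcal/mol to -1.4 kcal/mol; the step told here lies inside that range. On a further step of the class take 3.6 kcal/mol off the electronic barrier and keep a margin of 2.2 kcal/mol: that held in at least four of five counted steps. On this step the rule predicts 14.3 kcal/mol, the calculation finds 14.5 kcal/mol, 0.2 kcal/mol away, inside the margin.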